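`N#C[C:8]#[N+:3][O-:1].CC(C)/[CH:7]=[CH:6]/[N+](=O)[O-]>>CC(C)[C@H:7]1[C:8](C#N)=[N:3][O:1][C@@H:6]1[N+](=O)[O-]`

`N#C[C:8]#[N+:3][O-:1].O=[N+]([O-])/[CH:6]=[CH:7]/C(F)(F)F>>N#C[C:8]1=[N:3][O:1][C@@H:6]([N+](=O)[O-])[C@@H:7]1C(F)(F)F`

As drawn, from left to right, either reaction is a 1,3-dipolar cycloaddition of a nitrile oxide to an alkene.

The isopropyl member and the trifluoromethyl member start from the same molecule, a nitrile oxide: O1 sits on N3, N3 is triple-bonded to C8, and C8 carries a cyano group. The formal charges are drawn as plus on N3 and minus on O1. The partner in each reaction is an alkene, C7=C6, with a nitro group on C6 and one hydrogen on each alkene carbon. Two new bonds form, C8-C7 and O1-C6, and no bond breaks as drawn. C7-C6 drops to a single bond, and C8-N3 is drawn as a double bond in the product. The one group changed from member to member stands on C7: an isopropyl group in the isopropyl member, a trifluoromethyl group in the trifluoromethyl member. It sits directly on a reacting atom, one that gains a bond to C8. Each product is a five-membered ring running C8, N3, O1, C6, C7, and every substituent stays on the carbon that held it at the start. C6 and C7 are drawn as stereocentres in both products.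

The barriers are given in electronic energy, in the gas phase; both members' barriers are counted from the separated molecules; both levels use one set of geometries, optimised at B3LYP-D3(BJ)/def2-SVP; no lower barrier is named where the two lie within 1.0 kcal/mol. The isopropyl member comes to a barrier of 18.2 kcal/mol at B3LYP/def2-SVP, the trifluoromethyl member to one of 16.5 kcal/mol: the two lie 1.7 kcal/mol apart, and the trifluoromethyl member has the lower barrier. At B3LYP-D3(BJ)/def2-SVP one finds a barrier of 10.1 kcal/mol for the isopropyl member and of 9.4 kcal/mol for the trifluoromethyl member; at 0.7 kcal/mol apart the two are too close to call. From B3LYP/def2-SVP to B3LYP-D3(BJ)/def2-SVP the isopropyl member's barrier moves by -8.1 kcal/mol and the trifluoromethyl member's by -7.1 kcal/mol; the gap between the two, counted as the trifluoromethyl member's barrier less the isopropyl member's, changes from -1.7 kcal/mol to -0.7 kcal/mol, by 1.0 kcal/mol. Among 781 counted pairs that 884 reactions of the class form, the same change of level moves a barrier by 7.6 kcal/mol in the median and a pair's gap by 0.5 kcal/mol, sizes without sign; eight of ten gaps move by 1.2 kcal/mol or less; counted over the 420 pairs whose gap is called at B3LYP/def2-SVP: the same order at B3LYP-D3(BJ)/def2-SVP in 353, the other order in 8, too close to call in 59; the count takes in this pair too. As for a further pair of this class, the gap at B3LYP/def2-SVP stands for the gap at B3LYP-D3(BJ)/def2-SVP, give or take 1.2 kcal/mol in eight cases of ten; a single barrier is another matter: its median move, 7.6 kcal/mol, is at least twice the gap's, 0.5 kcal/mol; these numbers are on the change of level alone, not on how true either level is. For this pair the gap's move is 1.0 kcal/mol: within the 1.2 kcal/mol that covers eight cases of ten; the order of the two is called at B3LYP/def2-SVP and too close to call at B3LYP-D3(BJ)/def2-SVP.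

How often such an estimate holds was counted on some computed cases of the class; for further cases it may hold less often.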